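Student: In `COC(=O)[C:2]1=[CH:9][CH:4]=[CH:7]C1.FC(F)(F)[CH:3]=[O:8]>>COC(=O)[C@@:2]12C[C@@H:7]([CH:4]=[CH:9]1)[O:8][C@@H:3]2C(F)(F)F`, which atoms take part, and what does the calculation give for the two sides?

Tutor: The ring of atoms in which the bonds change has six members: C2, C9, C4, C7, O8 and C3. As drawn, from left to right, this step is a hetero-Diels-Alder reaction of a diene with a heterodienophile. On the left stand two molecules. One of them, `COC(=O)[C:2]1=[CH:9][CH:4]=[CH:7]C1`, is a five-membered carbon ring that contains the diene: C2 is double-bonded to C9, C9 is single-bonded to C4, and C4 is double-bonded to C7. A methylene carbon closes this ring between C2 and C7. The other molecule, `[O:8]=[CH:3]C(F)(F)F`, is an aldehyde whose carbon C3 is double-bonded to O8. At the reacting atoms, the ester group sits on C2 and the trifluoromethyl group on C3, while C3 and C7 each bear one hydrogen. On the right stands one molecule, `COC(=O)[C@:2]12[CH:9]=[CH:4][C@H:7](C1)[O:8][C@@H:3]2C(F)(F)F`, a bridged bicycle with C2 and C7 as its bridgeheads. Two bonds form. The new bond C2-C3 joins the diene end that bears the ester group to the aldehyde carbon. The new bond C7-O8 joins the other diene end to the aldehyde oxygen. C2-C9 drops to a single bond. C4-C7 drops to a single bond. C3-O8 drops to a single bond. C9-C4 rises to a double bond. C2, C3 and C7 are drawn as stereocentres in the product. The geometries, the harmonic frequencies and the energies all come from one level, B3LYP-D3(BJ)/def2-SVP in the gas phase; the class is one in which two molecules become one; both reaction energies are differences between the separate, relaxed molecules of the two sides, product side less reactant side. For this step the calculation gives a reaction energy of -14.0 kcal/mol in electronic energy and of -9.3 kcal/mol with zero-point energy: its correction is +4.7 kcal/mol. The correction is a change in zero-point energy, the energy that every vibration keeps even at absolute zero: two molecules end as one, so free motion has turned into further vibrations, and the product side holds more zero-point energy. Over 22,029 computed steps of every class in which two molecules become one (up to 28 non-hydrogen atoms), the middle one of the corrections is +4.5 kcal/mol; four in five stay between +3.4 kcal/mol and +5.6 kcal/mol; where no class is known, add 4.5 kcal/mol to the electronic reaction energy and keep a margin of 1.1 kcal/mol. That count is mostly of cycloadditions, though, and a whole class of any kind can lie outside its margin. +5.0 kcal/mol is the median correction of 648 counted steps of this one class; four in five of them lie from +3.4 kcal/mol to +5.7 kcal/mol; this step's own correction lies inside that range. The class's rule gives a further step's reaction energy with zero-point energy as its electronic reaction energy plus 5.0 kcal/mol, give or take 1.6 kcal/mol, that range's farthest reach from its median; the margins told here describe the correction's spread, not the reaction energy's accuracy. Worked on this step, the rule by the count of molecules gives -9.5 kcal/mol; computed: -9.3 kcal/mol; 0.2 kcal/mol apart, inside the count's margin of 1.1 kcal/mol. The class's rule, worked likewise: -14.0 kcal/mol plus 5.0 kcal/mol gives -9.0 kcal/mol, 0.3 kcal/mol from the computed -9.3 kcal/mol, inside the class's margin of 1.6 kcal/mol; on this step the rule by the count of molecules is the closer of the two.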